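`C=CC[N+:9](=[CH2:5])[O-:4].COC[CH:2]=[CH2:7]`

I start where the forecaster started, with the two drawn structures and nothing else. The forecaster thought of a dipole meeting a plain terminal alkene to close a ring. It reasoned that the ether side chain would hardly perturb the alkene's frontier orbitals. The barrier should then be that of an ordinary, unactivated pair counted from the prereactive complex. The forecaster mistook C5 for the more nucleophilic end of the dipole, which in a nitrone is the oxygen, and reasoned that C7 would be the open, terminal carbon. The carbon-carbon contact was therefore expected to be the tighter one at the saddle point, and the carbon-oxygen contact at the substituted carbon was expected to be the longer one. The forecaster judged that two unactivated partners would meet at long separations, so the transition state should come early.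

Now I go through it myself, one thing at a time. I fix the names: partner A is `C=CC[N+:9](=[CH2:5])[O-:4]`, which bears O4, C5 and N9, and partner B is `[CH2:7]=[CH:2]COC`, which bears C2 and C7. The whole change is `C=CC[N+:9](=[CH2:5])[O-:4].COC[CH:2]=[CH2:7]>>C=CC[N:9]1[CH2:5][CH2:7][C@H:2](COC)[O:4]1`. I read the bonds off the drawing. C5-C7 forms. O4-C2 forms. The product `C=CC[N:9]1[CH2:5][CH2:7][C@H:2](COC)[O:4]1` holds a ring of five atoms, with the methoxymethyl group on C2 next to the ring oxygen. C5-N9 drops to a single bond. C7-C2 drops to a single bond. The reacting atoms make a ring of five atoms at the saddle point, and the approach is endo.

How is the path built? In the calculation, along the path the bonds change in one stage. The saddle point carries a single imaginary frequency of 392i cm-1.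

I take the carbon-carbon contact. The optimised structure has C5-C7 measuring 2.18 Å at the transition state. On this distance, the forecast of 2.20 Å for C5-C7 was 0.02 Å too long, which counts as a hit. For scale I note C5-C7 measuring 1.54 Å at the product end of the path.

I take the carbon-oxygen contact next. Here the saddle point shows O4-C2 measuring 2.17 Å at the transition state. The forecast of 2.35 Å for O4-C2 was 0.18 Å too long. The ring ends up with O4-C2 measuring 1.45 Å at the product end of the path.

Lengths are one measure. I want bond orders as well, and I need to say what they mean: bond orders are Wiberg bond orders in the IAO basis and charges are IAO charges, at B3LYP-D3(BJ)/def2-SVP. The new contacts show a C5-C7 bond order of 0.39 at the transition state and an O4-C2 bond order of 0.31. The old multiple bonds still show a C5-N9 bond order of 1.37 and a C7-C2 bond order of 1.55. How far along is that? I find that on average the two forming bonds stand at 36% of their change in bond order. As for where the saddle point lies on the path, the blind forecast that the transition state would be early holds: the transition state is early.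

Is charge passed between the two molecules? The computed populations leave a net charge of 0.01 e on partner A at the transition state and a net charge of -0.01 e on partner B at the transition state.

Only now do I turn to energies, and I set the convention down once: the level is ωB97M-V/def2-TZVP//B3LYP-D3(BJ)/def2-SVP in the gas phase and the energies are given in enthalpy, unless something else is named; a barrier is counted from the complex of the two partners. I ask what bending the two molecules costs. The answer is that the 13.3 kcal/mol of electronic energy to distort partner A, the 9.6 kcal/mol of electronic energy to distort partner B and the electronic interaction energy of -15.8 kcal/mol between them add up to the barrier of 7.1 kcal/mol in electronic energy above the separated molecules at B3LYP-D3(BJ)/def2-SVP in the gas phase. I ask what the ring closure pays back. The computed path ends with a reaction energy of -30.6 kcal/mol in enthalpy between the minima at the two ends of the path at ωB97M-V/def2-TZVP//B3LYP-D3(BJ)/def2-SVP in the gas phase. One question is left, the height of the climb. The calculation gives a barrier in enthalpy above the complex of the two partners at ωB97M-V/def2-TZVP//B3LYP-D3(BJ)/def2-SVP in the gas phase that comes to 15.4 kcal/mol. Against that number, the blind forecast of 15.0 kcal/mol for the barrier in enthalpy above the complex of the two partners at ωB97M-V/def2-TZVP//B3LYP-D3(BJ)/def2-SVP in the gas phase was 0.4 kcal/mol too low, which counts as a hit.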